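Which atoms of the two molecules below become bonded to each other, and what does that step come to in energy? The step as drawn is `C1CC1[N+:8](=[CH2:1])[O-:7].N#C/[CH:2]=[CH:9]\C#N>>N#C[C@H:2]1[CH2:1][N:8](C2CC2)[O:7][C@H:9]1C#N`. As drawn, from left to right, this step is a 1,3-dipolar cycloaddition of a nitrone to an alkene.

In the nitrone `[CH2:1]=[N+:8]([O-:7])C1CC1`, a cyclopropyl group sits on N8, the middle atom of the reacting chain of C1, N8 and O7. C1 is an unsubstituted methylene end, joined to N8 by a double bond. N8 bears a positive formal charge and O7 a negative one. In the alkene `N#C/[CH:2]=[CH:9]\C#N`, C2 and C9 each carry one cyano group and one hydrogen, and the two cyano groups stand cis across the C2-C9 double bond. The product side holds a single neutral molecule, `N#C[C@@H:9]1[O:7][N:8](C2CC2)[CH2:1][C@@H:2]1C#N`. Two bonds are new on that side: C1-C2 forms between the methylene carbon and one cyano-bearing carbon, and O7-C9 forms between the oxygen and the other. C1-N8 drops to a single bond, and C2-C9 drops to a single bond. No pair of atoms loses its bond entirely, and both formal charges are gone. The new bonds close a five-membered ring in which oxygen and nitrogen are neighbours. C2 and C9 are stereocentres in the product as drawn.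

Energies, geometries and harmonic frequencies alike come from B3LYP-D3(BJ)/def2-SVP, gas phase; both reaction energies are differences between the separate, relaxed molecules of the two sides, product side less reactant side; throughout this class two molecules become one. The correction of this step is +3.8 kcal/mol: its reaction energy is -25.1 kcal/mol in electronic energy and -21.3 kcal/mol with zero-point energy. Every vibration keeps some energy even at absolute zero, its zero-point energy; where two molecules join, part of their translation and rotation turns into new vibrations, which add to the product side's zero-point energy. Class aside, over 22,029 computed steps in which two molecules become one, none larger than 28 non-hydrogen atoms, the correction has a median of +4.5 kcal/mol, and four in five lie between +3.4 kcal/mol and +5.6 kcal/mol; for a step whose class is not counted, that gives: electronic reaction energy plus 4.5 kcal/mol, margin 1.1 kcal/mol. That margin comes from the classes counted, most of them cycloadditions, and holds less often outside them. Set apart as this class, 494 counted steps show a median correction of +4.2 kcal/mol, with +3.6 kcal/mol to +4.7 kcal/mol for four in five; this step's own correction lies inside that range. On a further step of the class the estimate of the reaction energy with zero-point energy is its electronic reaction energy plus 4.2 kcal/mol, give or take 0.6 kcal/mol, that range's farthest reach from its median; it is the correction's spread that the margin measures: how accurate the reaction energy is at this level is another matter. For this step the coarser estimate is -20.6 kcal/mol, the computed value -21.3 kcal/mol: 0.7 kcal/mol away, inside the coarser rule's margin of 1.1 kcal/mol. The class's rule on this step: -25.1 kcal/mol plus 4.2 kcal/mol gives -20.9 kcal/mol, 0.4 kcal/mol from the computed -21.3 kcal/mol, inside the class's margin of 0.6 kcal/mol; the nearer estimate is the class's.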